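`C/[C:9]([CH:5]=[O:6])=[C:3](\N)[OH:4]`

Start with what you can read off the drawing. C3 carries an amino group and a hydroxyl group, whose oxygen is O4. C9 carries a methyl group and a formyl group, whose carbon is C5 and whose oxygen is O6. A double bond joins C3 and C9. Here is the reaction: `C/[C:9]([CH:5]=[O:6])=[C:3](\N)[OH:4]>>C[C:9]#[C:3]N.[O:6]=[CH:5][OH:4]`. A carbon-oxygen bond forms, a carbon-carbon bond breaks, a carbon-oxygen bond breaks and a carbon-carbon double bond becomes a triple bond: this pattern the step shares with the other members of its class, steps that start from one molecule, all from a public data set, all recomputed at one level. In the steps of one class the same bonds change and the same ones share an atom; the members have at most 10 non-hydrogen atoms.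

What is the reactant, then? It is one open-chain alkene, with no hydrogen on C3 or C9 and one hydrogen on C5. Which bonds change? C9-C5 breaks, which takes the formyl carbon off C9. C3-O4 breaks, which takes the hydroxyl oxygen off C3. Where does O4 end up? On C5: C5-O4 is the new bond. What do the reacting atoms look like at the saddle point? C3, C9, C5 and O4 form a four-membered ring there, and O6 lies outside it. And what comes out? Two molecules do. One is formic acid, where C5 now bears O4 with its hydrogen. The other is an alkyne: C3-C9 rises to a triple bond, with the amino group on C3 and the methyl group on C9.

Both barriers count from the minimum at the reactant end of the path, at B3LYP-D3(BJ)/def2-SVP in the gas phase, with geometries and harmonic frequencies of that level; in this class one molecule passes through the saddle point. To the electronic barrier is added the change in zero-point energy, the energy that a molecule's vibrations keep even at absolute zero. This step has an electronic barrier of 91.6 kcal/mol; with zero-point energy it stands at 89.9 kcal/mol: a correction of -1.7 kcal/mol. -3.4 kcal/mol is the median correction over 78 of the class's steps, and -4.2 kcal/mol to -2.4 kcal/mol holds four in five of them; the step told here lies over that range. On a further step of the class take 3.4 kcal/mol off the electronic barrier and keep a margin of 1.0 kcal/mol: that held in at least four of five counted steps. What the median correction gives here, 88.2 kcal/mol, misses the computed 89.9 kcal/mol by 1.7 kcal/mol: outside the margin.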